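I start at the reactant end of the path, and I read the structures. Two molecules stand on the left and one ring stands on the right: `C/[CH:9]=[CH:4]\[CH:2]=[O:8].C[C:1](c1ccccc1)=[CH2:6]>>C[C@H:9]1[CH:4]=[CH:2][O:8][CH2:6][C@@:1]1(C)c1ccccc1`. As drawn, from left to right, this step is a hetero-Diels-Alder reaction of a heterodiene with an alkene.

I take one molecule, `C/[CH:9]=[CH:4]\[CH:2]=[O:8]`. O8 is double-bonded to C2, C2 is joined to C4, and C4 is double-bonded to C9. C9 carries a methyl group. I take the other molecule, `[CH2:6]=[C:1](C)c1ccccc1`. C1 carries a methyl group and a phenyl ring. C1 is double-bonded to C6, a methylene end.

Now I pair the atoms. C9 has to reach C1, and O8 has to reach C6. Two bonds form: C9-C1 and O8-C6. I walk round the ring on the right: C9, C4, C2, O8, C6, C1. That makes six atoms, so a six-membered ring closes. O8 sits in that ring between C2 and C6. C9 keeps its methyl group. C1 keeps its methyl group and its phenyl ring.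

The drawing moves the double bonds as well. C4-C2 rises to a double bond. C9-C4 drops to a single bond. C2-O8 drops to a single bond. C1-C6 drops to a single bond. That settles the bookkeeping. I commit to it and turn to the path.

I need my conventions now. Energies are given in electronic energy at B3LYP-D3(BJ)/def2-SVP in the gas phase and a barrier is counted from the complex of the two partners, unless something else is named. Bond orders are Wiberg bond orders in the IAO basis and charges are IAO charges.

I put my eye on C9 and C1, and on O8 and C6. The point at 2% of the stretch of the path in which the bonds change has an electronic energy at B3LYP-D3(BJ)/def2-SVP in the gas phase of 16.1 kcal/mol above the complex of the two partners, with 2.69 Å for C9-C1 (bond order 0.04), 2.41 Å for O8-C6 (0.06).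

Where does the transition state lie? The transition state is reached at 50% of the stretch of the path in which the bonds change. The reacting atoms there form a ring of six atoms. The shape is endo, with the methyl group on C1 as the reference group.

How high is the saddle point? The climb comes out as a 32.5 kcal/mol barrier at B3LYP-D3(BJ)/def2-SVP in the gas phase, in electronic energy, above the complex of the two partners. Beside it stands a 37.2 kcal/mol barrier at ωB97M-V/def2-TZVP//B3LYP-D3(BJ)/def2-SVP in the gas phase, in electronic energy, above the complex of the two partners.

How far have the bond changes come at the transition state? Judged by how far the bond changes have come at the transition state, 42% on average (under 40% early, over 60% late), the transition state is central; the per cent of the stretch says where it lies on the way, which is another measure.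

Do the two new bonds change together, or one after the other? Along the path O8-C6 and C9-C1 change together. The path runs in one stage.

At the transition state, which of the two new bonds has come further? At the transition state, O8-C6 and C9-C1 are about equally far along.

I go past the saddle point and return to the same two pairs of atoms, C9 with C1 and O8 with C6. The point at 75% of the stretch of the path in which the bonds change has an electronic energy at B3LYP-D3(BJ)/def2-SVP in the gas phase of 21.4 kcal/mol above the complex of the two partners, with 1.92 Å for C9-C1 (bond order 0.73), 1.75 Å for O8-C6 (0.75). From the point at 75% of that stretch the energy has 38.8 kcal/mol yet to fall to the minimum at the product end of the path. The calculation gives a reaction energy of -17.4 kcal/mol at B3LYP-D3(BJ)/def2-SVP in the gas phase, in electronic energy, between the minima at the two ends of the path.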